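Which bonds change in the step `O=c1o[cH:2][cH:1][cH:8][cH:4]1.Cc1ccc([CH:6]=[CH2:5])cc1>>Cc1ccc([C@H:6]2[C@@H:4]3C(=O)O[C@@H:2]([CH:1]=[CH:8]3)[CH2:5]2)cc1`, and what barrier does it carry?

In the six-membered ring of `O=c1[cH:4][cH:8][cH:1][cH:2]o1`, C4 is bonded to the carbonyl carbon of the lactone group, and C2, at the other end of the four-carbon chain C4, C8, C1, C2, is bonded to the ring oxygen. Each of these four carbons bears one hydrogen. In `[CH2:5]=[CH:6]c1ccc(C)cc1`, C6 bears one hydrogen and the para-methylphenyl ring, and C5 is the methylene end of the double bond.

The step drawn here, read from left to right, is a Diels-Alder reaction of a 2-pyrone with an alkene.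

As drawn, the lactone ring brings two carbon-carbon double bonds, C4-C8 and C1-C2, linked through the single bond C8-C1. The alkene brings one, C6-C5. Two bonds form between the molecules. C4-C6 forms between the ring carbon beside the carbonyl carbon and the alkene carbon that bears the aryl ring. C2-C5 forms between the ring carbon beside the ring oxygen and the methylene end. C4-C8 drops to a single bond, C1-C2 drops to a single bond, and C6-C5 drops to a single bond. C8-C1 rises to a double bond. The carbonyl group, the ring oxygen and the para-methylphenyl ring carry no change of bonds as drawn.

New in the product is a six-membered carbon ring, C2, C1, C8, C4, C6, C5, spanned between C4 and C2 by the lactone bridge of carbonyl carbon and ring oxygen. C4 and C2 are the bridgeheads, each with one hydrogen, and C6 keeps the aryl ring. The drawn product has a defined configuration at C2, C4 and C6.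

Barriers from the separated molecules, in electronic energy, in the gas phase, on geometries optimised at B3LYP-D3(BJ)/def2-SVP. +4.7 kcal/mol: by so much this step's barrier moves from B3LYP-D3(BJ)/def2-SVP, 13.3 kcal/mol, to ωB97M-V/def2-TZVP, 18.0 kcal/mol. Among the 36 steps of its class computed alike the median move is +4.8 kcal/mol; between +3.9 kcal/mol and +6.6 kcal/mol lie eight of ten: this step lies inside that span. What to allow for on a next step of this class computed alike: 1.8 kcal/mol around the barrier at B3LYP-D3(BJ)/def2-SVP with the class's median added, as in eight of ten or more of these steps. For this step too the sum came within the allowance: 18.1 kcal/mol, 0.1 kcal/mol from its barrier at ωB97M-V/def2-TZVP; taken as it is, the barrier at B3LYP-D3(BJ)/def2-SVP misses that at ωB97M-V/def2-TZVP by 4.7 kcal/mol; this step is one of the 36 steps counted.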